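`C[N-:3][N+:1]#[C:9]C(F)(F)F.C[C:8]#[CH:5]>>C[n:3]1[n:1][c:9](C(F)(F)F)[cH:5][c:8]1C`

`C[N-:3][N+:1]#[C:9]c1ccc(F)cc1.C[C:8]#[CH:5]>>C[n:3]1[n:1][c:9](-c2ccc(F)cc2)[cH:5][c:8]1C`

The two reactions shown share their class: either one, taken from left to right as drawn, is a 1,3-dipolar cycloaddition of a nitrile imine to an alkyne.

Same in both reactions: the alkyne on the left, with a methyl group on C8 and a hydrogen on C5, and the methyl group on N3 of the nitrile imine. Left-hand side, each member: two separate molecules, the nitrile imine and the alkyne. In the nitrile imine, N3 carries the negative formal charge and is bonded to N1, which carries the positive one and has a triple bond to C9. Right-hand side, each member: one neutral molecule, built on a ring of five atoms, running N3, N1, C9, C5, C8. New on the right are two bonds, C9-C5 and N3-C8, and they close the ring. As drawn, no pair of labelled atoms comes apart. Gone are the triple bonds between C9 and N1 and between C5 and C8, and the two formal charges; each of those pairs is now a pair of ring neighbours. The one change between the members is the group on C9: a trifluoromethyl group in the trifluoromethyl member, a 4-fluorophenyl group in the 4-fluorophenyl member. On the left it sits directly on C9, an atom whose bonds change, the carbon of the triple bond to N1. On the right it sits on that same atom, now a ring carbon and one end of the new C9-C5 bond.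

Either member's reaction energy is a difference between the separate, relaxed molecules of the two sides: right-hand side less left-hand side; the structures of reactants and products were optimised once, at B3LYP-D3(BJ)/def2-SVP, and their harmonic frequencies come from that level too; lower means more negative or less positive, and a lower member is named only where the two differ by more than 1.0 kcal/mol; the reaction energies compared come from the single level B3LYP-D3(BJ)/def2-SVP, for the gas phase; in the free energies the temperature is 298.15 K and each molecule is an ideal gas at 1 atm; both reactions join two molecules into one; the entropy lost with the free motion of two molecules enters only the free energy, with a plus sign.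

Taken in electronic energy, the reaction energy is -116.6 kcal/mol in the trifluoromethyl member's case and -111.9 kcal/mol in the 4-fluorophenyl member's: a difference of 4.7 kcal/mol, and the trifluoromethyl member lies lower.

The trifluoromethyl member's reaction energy in free energy amounts to -98.0 kcal/mol, the 4-fluorophenyl member's to -92.8 kcal/mol: the trifluoromethyl member is lower in reaction energy by 5.2 kcal/mol.

The 4-fluorophenyl member's reaction energy less the trifluoromethyl member's equals the energy of an exchange on paper, in which the 4-fluorophenyl member's reaction runs forwards and the trifluoromethyl member's backwards.

The trifluoromethyl member's reaction energy shifts by +18.6 kcal/mol between electronic energy and free energy; the 4-fluorophenyl member's shifts by +19.1 kcal/mol; the difference reads +4.7 kcal/mol in electronic energy and +5.2 kcal/mol in free energy and so changes by 0.5 kcal/mol.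

From 136 reactions of this class 114 pairs were formed and counted: the median sizes are 19.5 kcal/mol for the shift of a reaction energy and 0.4 kcal/mol for the change of a difference; in eight pairs out of ten the change stays at 1.0 kcal/mol or less; 87 pairs can be ranked in electronic energy, and in free energy the ranking is unchanged in 83, reversed in 1 and lost, as too close, in 3; this pair was itself counted.

For one more pair from the class, the difference in electronic energy serves as the estimate in free energy, to within 1.0 kcal/mol eight times out of ten; the lower member stays the lower in 83 of 87 pairs that can be ranked; the 0.4 kcal/mol of a difference compares with 19.5 kcal/mol for a reaction energy on its own: at least double; whether the harmonic treatment is right in itself, these counts do not say.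

This pair: a change of 0.5 kcal/mol in the difference, within the 1.0 kcal/mol that covers eight pairs in ten; the ranking is the same both times: the trifluoromethyl member lies lower in electronic energy and in free energy.

How often such an estimate holds was counted on some computed cases of the class; for further cases it may hold less often.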